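Which groups sit at the reacting atoms of `c1cc([C:6]2=[CH:1]CCC[C@H:7]2[N:3]=[N+:4]=[N-:9])co1>>c1cc([C:6]2=[CH:7]CCC[C@@H:1]2[N:9]=[N+:4]=[N-:3])co1`? The azide group sits on C7, a carbon with one hydrogen, and the furan ring sits on the neighbouring C6. C6 is joined by a double bond to C1, which carries one hydrogen. C1, C6 and C7 all lie in one six-membered carbon ring, in which three methylene groups link C1 round to C7.

As drawn, from left to right, this step is a [3,3]-sigmatropic shift of an allylic azide (Winstein rearrangement).

The two sides of this step are mirror images of one molecule, which a drawing without stereo marks does not show: the step is degenerate.

How is the azide group built? It is a chain of three nitrogens: N3 on C7, N4 in the middle with a positive formal charge, and N9 at the end with a negative one.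

Which bonds change? N3-C7 breaks and N9-C1 forms. C6-C1 drops to a single bond, and C7-C6 rises to a double bond.

What is new in the product? C1 carries the azide group, bound through N9, and N3 stands at the end of that group with the negative formal charge. C7 is an alkene carbon with one hydrogen.

Electronic energies in the gas phase, barriers from the reactant at its lowest located minimum; both levels on geometries from B3LYP-D3(BJ)/def2-SVP.

25.3 kcal/mol at B3LYP-D3(BJ)/def2-SVP, 27.5 kcal/mol at ωB97M-V/def2-TZVP: this step's barrier moves by +2.2 kcal/mol between the two.

In its class 141 steps are computed alike, median move +2.3 kcal/mol; eight of ten moves range from +1.5 kcal/mol to +3.1 kcal/mol: this step lies inside that span.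

The ωB97M-V/def2-TZVP barrier of a next step computed alike is estimated from its B3LYP-D3(BJ)/def2-SVP barrier by adding the class's median, and 0.8 kcal/mol is the allowance: no fewer than eight of ten counted steps lay within the allowance.

By themselves this step's two barriers differ by 2.2 kcal/mol; the sum with the median is 27.6 kcal/mol, 0.1 kcal/mol the distance left: within the allowance.

This step is not among the 141 steps counted.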